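Two bonds have to be made in the reaction `O=[C:6]=[C:4](Cl)Cl.C[Si](C)(C)[C:3]#[C:7]S(C)(=O)=O>>C[Si](C)(C)[C:3]1=[C:7](S(C)(=O)=O)[C:4](Cl)(Cl)[C:6]1=O`: C4-C7 and C6-C3, and no bond has to be broken outright. As drawn, from left to right, this step is a [2+2] cycloaddition of a ketene with an alkyne to a cyclobutenone. A second start with the sulfonyl group turned by a quarter turn about its bond to the alkyne carbon fell back into the same saddle point (b3lyp-d3bj with def2-svp), so no second one was found, and only this one turn was tried. The ketene `O=[C:6]=[C:4](Cl)Cl` is a chain of three atoms, oxygen, C6 and C4, joined by two double bonds. C6 carries nothing beyond the oxygen and C4, while C4 carries two chlorine atoms. In the alkyne `C[Si](C)(C)[C:3]#[C:7]S(C)(=O)=O`, a triple bond joins C3 and C7, and neither of these carbons bears a hydrogen. C3 bears a trimethylsilyl group through a carbon-silicon bond, and C7 bears a methylsulfonyl group through a carbon-sulfur bond, so the two alkyne carbons carry different substituents. The drawing pairs C4 with the sulfonyl-bearing carbon C7, and C6 with the silyl-bearing carbon C3. In the product `C[Si](C)(C)[C:3]1=[C:7](S(C)(=O)=O)[C:4](Cl)(Cl)[C:6]1=O`, C4-C6 drops to a single bond and C3-C7 drops to a double bond. The drawn product has a four-membered ring of C3, C7, C4 and C6. C6 is now a ring ketone carbon bonded to C3 and C4. C4 now has four single bonds, to two chlorine atoms, C6 and C7. The silyl group stands next to the ketone carbon, and the sulfonyl group stands next to the dichlorinated carbon. The level is B3LYP-D3(BJ)/def2-SVP throughout, and the kind of energy is electronic; the zero of every barrier is the separated molecules; nothing was optimised in a solvent model: the gas-phase geometries are kept, and the energy in such a model is computed on them as they are. For this step the calculation gives a barrier of 7.2 kcal/mol in the gas phase and of 7.3 kcal/mol in a conductor-like polarizable continuum model of toluene; the shift with the change of medium is +0.1 kcal/mol. In the class as counted, 102 steps, the shifts centre on a median of -0.9 kcal/mol, with eight of ten inside -1.5 kcal/mol to -0.2 kcal/mol; this step, itself not counted, lies above that span; such counts kept out most steps for which a remark of their own is given, as one is above. For a further step that belongs to this class, the barrier in the conductor-like model of toluene is estimated as the one in the gas phase less 0.9 kcal/mol; the margin that goes with the estimate is 0.7 kcal/mol, the farthest that the span runs from its median; the margin takes up the spread of the shift: how near a continuum model comes to a real solvent is another matter; the margin of this class is larger than half of its median shift (0.7 kcal/mol against 0.9 kcal/mol): in eight of ten counted steps the barrier shifts the same way, by -1.5 kcal/mol at one end and -0.2 kcal/mol at the other, so the class gives the direction and not the size. This step's barrier by the rule is 7.2 kcal/mol less 0.9 kcal/mol, which is 6.3 kcal/mol, while the conductor-like model of toluene gives 7.3 kcal/mol; the two lie 1.0 kcal/mol apart, outside the margin; the barrier in the gas phase, left as it is, lies 0.1 kcal/mol from the value computed in the conductor-like model of toluene: nearer than the rule's estimate. With the geometries unchanged, a better level, ωB97M-V/def2-TZVP, gives this step a gas-phase barrier of 16.1 kcal/mol.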